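`C[C:7](N)=[O:8].O=[C:4](O)[CH3:12]>>C[C:7](N)([O:8][C:4](=O)O)[CH3:12]` is the first reaction, and `C[CH3:6].N[C:3](N)=[N:2]O>>C[CH2:6][C:3](N)(N)[NH:2]O` is the second. Each drawing labels the atoms that take part, and those labels name the atoms and bonds from here on.

The first reaction takes an amide and a carboxylic acid. The amide is `C[C:7](N)=[O:8]`: a methyl group, an amino group and the double-bonded oxygen O8 all sit on the carbonyl carbon C7. The acid is `O=[C:4](O)[CH3:12]`: its carbonyl carbon C4 bears a double-bonded oxygen, a hydroxyl group and the methyl carbon C12.

Four bonds change. The C7-C12 bond forms, and the methyl group of the acid now stands on the amide carbon. The C12-C4 bond breaks, and the acid carbon parts with that methyl group. The C4-O8 bond forms, and the carbonyl oxygen of the amide now holds on to the acid carbon. The C7-O8 bond drops to a single bond. At the transition state the reacting atoms form a ring of four atoms: C7, C12, C4 and O8.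

What stands at the end is a carbon C7 with four single bonds: to the methyl group it always had, to C12, to the amino group and to O8. The oxygen O8 starts with one neighbour, C7, and ends with two, C7 and C4. The carbon C4 starts with one carbon and two oxygen neighbours and ends with three oxygen neighbours, and it now belongs to a carbonate group. The carbonyl group of the amide is gone.

All barriers here stand at ωB97M-V/def2-TZVP on geometries from B3LYP-D3(BJ)/def2-SVP in the gas phase; each barrier is counted from the separated molecules. A frequency calculation at B3LYP-D3(BJ)/def2-SVP gives the zero-point and thermal terms; the temperature is 298.15 K. The barrier of the first reaction, kind by kind, in kcal/mol: 80.7 (electronic energy), 80.8 (with zero-point energy), 79.7 (enthalpy), 95.0 (free energy, harmonic, 1 atm), 92.5 (free energy, low modes after Grimme, 1 M).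

The second reaction takes ethane and a hydroxyguanidine. Ethane is `C[CH3:6]`, all carbon and hydrogen: a methyl group on the carbon C6, and H6 is one of the hydrogens on C6. The hydroxyguanidine is `N[C:3](N)=[N:2]O`: its carbon C3 bears two amino groups and a double bond to N2, and N2 carries a hydroxyl group.

Four bonds change here too. The C6-C3 bond forms, and C3 now carries an ethyl group. The H6-N2 bond forms, and N2 now carries a hydrogen. The C6-H6 bond breaks. The C3-N2 bond drops to a single bond. At the transition state the reacting atoms again form a ring of four atoms: C6, H6, N2 and C3.

At the end C3 has four single bonds: to the ethyl group, to each of the two amino groups and to N2. The nitrogen N2 starts with two neighbours, C3 and its oxygen, and ends with three, the former H6 being the new one. The carbon C6 keeps its count of neighbours: H6 goes and C3 comes.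

The two drawings share a plan. In each, a single bond adds across a double bond: one end of the broken bond goes to the carbon of the double bond, and the other end goes to the atom at its far side. In each, the carbon of that double bond ends with four single bonds, one of them a new bond to carbon.

They part in much else. In the amide drawing the double bond is C7-O8, a carbon-oxygen bond, and the bond that breaks is C12-C4, which joins carbon to carbon. In the ethane drawing the double bond is C3-N2, a carbon-nitrogen bond, and the bond that breaks is C6-H6, which joins carbon to hydrogen. Away from the changing bonds the groups differ as well: the acid brings a hydroxyl group and a further double-bonded oxygen, the hydroxyguanidine brings two amino groups and a hydroxyl group, and ethane brings a methyl group and hydrogens.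

From electronic energy to free energy, the second reaction's barrier in kcal/mol reads 80.0 (electronic energy), 77.4 (zero-point energy added), 77.2 (enthalpy), 87.2 (free energy, harmonic, 1 atm), 85.7 (free energy, low modes after Grimme, 1 M).

At 298.15 K a move of the standard state from 1 atm to 1 M takes 1.9 kcal/mol (RT ln 24.46) off both free-energy barriers: two molecules become one saddle point in each reaction. What is left of the last step once the standard state is set aside, -0.6 in the first reaction and +0.4 kcal/mol in the second, is the low modes' treatment after Grimme.

Side by side in the drawings, one or more of the bonds that form or break in the second reaction end at a hydrogen atom, in the first reaction none does; both start from two molecules and end as one; the two are paired because their electronic barriers lie within 5.0 kcal/mol, their heavy atoms within three, they share no molecule and are not of one class. The two barriers, within 1.0 kcal/mol of each other in electronic energy, lie 6.8 kcal/mol apart in free energy (low modes after Grimme, 1 M), the first reaction's the higher. Zero-point energy gives +2.7, the step to enthalpy -0.9, the step to free energy +5.3 and the last step -1.0 kcal/mol to the first reaction's barrier less the second's: in sum +6.1 kcal/mol, from +0.7 kcal/mol in electronic energy to +6.8 kcal/mol in free energy (low modes after Grimme, 1 M); a plus raises the first reaction's barrier against the second's. No other step moves the gap as far as the step to free energy does; that step leads in 42 of every 100 pairs of this kind (a hydrogen at the changing bonds in one reaction alone; both from two molecules to one) chosen as this one is, computed alike, in which one step leads at all; the step to free energy and the last step pull against each other. Going from enthalpy to free energy (harmonic, 1 atm) moves the first reaction's barrier by +15.3 and the second reaction's by +10.0 kcal/mol: the first reaction's step is the higher by 5.3 kcal/mol. The first reaction's step from enthalpy to free energy (harmonic, 1 atm), +15.3 kcal/mol, by its parts: +10.8 from translation, +5.9 from rotation, -1.4 kcal/mol from vibrations. The second reaction: translation +10.5, rotation +4.0, vibrations -4.5 kcal/mol: together the step of +10.0 kcal/mol from enthalpy to free energy (harmonic, 1 atm). The gap between the two steps comes from the vibrations, 3.1 kcal/mol, and, the same way, from the motion of whole molecules (translation and rotation), 2.2 kcal/mol; the larger of the two differences comes from the vibrations in 17 of 100 pairs of this kind in which this step leads. The zero-point step is the lower where a hydrogen is among the atoms whose bonds form or break, as in 67 of 100 pairs of this kind; here every pair of the kind is counted, whichever step leads, and only the two zero-point steps are compared.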